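`c1ccc([N+:6](=[CH2:2])[O-:5])cc1.C[C:3]#[C:8]c1ccco1`

Start with what sits on the reacting atoms. The nitrone is the same in all four members, `c1ccc([N+:6](=[CH2:2])[O-:5])cc1`: N6 carries a phenyl ring, the oxygen O5 and the bare methylene carbon C2. The alkyne always has a methyl on C3, and the group on C8 is the one thing that varies. The four alkynes are `CC#Cc1ccco1` for 2-furyl, `CC#CCC#N` for cyanomethyl, `CC#CC(F)F` for difluoromethyl and `CC#Cc1ncco1` for oxazol-2-yl.

One member as drawn, to keep the atoms straight: `c1ccc([N+:6](=[CH2:2])[O-:5])cc1.C[C:3]#[C:8]c1ccco1>>C[C:3]1=[C:8](c2ccco2)[O:5][N:6](c2ccccc2)[CH2:2]1`. Two bonds form, C2-C3 and O5-C8, and the reacting atoms make a ring of five atoms at the transition state. C2-N6 drops to a single bond. The product keeps a double bond between C3 and C8, here in `CC1=C(c2ccco2)ON(c2ccccc2)C1`.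

Now the differences, read straight off the drawings. In every member the varied group stands directly on a reacting atom, C8. The 2-furyl ring joins C8 through a ring carbon with the ring oxygen beside it. The oxazol-2-yl ring joins C8 through the carbon between its ring oxygen and its ring nitrogen. The difluoromethyl group puts on C8 one carbon bearing two fluorines and a hydrogen. The cyanomethyl group puts a methylene on C8, and the cyano group hangs on that methylene. That gives two pairs: 2-furyl and oxazol-2-yl have a ring carbon on C8, while difluoromethyl and cyanomethyl have an open-chain saturated carbon there.

What would one guess from this alone? The forecaster reasoned that a group easing electron gain at C8 and lowering the alkyne's acceptor orbital should lower the barrier. The forecaster expected that the oxazol-2-yl member would have the lowest barrier. It reasoned that a conjugating, electron-poor ring with its nitrogen beside the point of attachment would pull the acceptor orbital down strongly and spread the charge on C8. Second place would go to the difluoromethyl member, in the forecaster's view. It reasoned that two fluorines would pull inductively on C8 with no conjugation, and that so compact a group would leave the forming carbon-oxygen bond room. The 2-furyl member was thought to come third. It judged that this ring would conjugate but raise the alkyne orbital, and that contact with the phenyl ring would deepen the complex and lengthen the climb. The forecaster expected that the cyanomethyl member would have the highest barrier. It argued that the methylene would insulate the cyano group, and that the alkyne would stay close to an unactivated one.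

Now the calculation. Unless the sentence names something else, read every energy as electronic energy at ωB97M-V/def2-TZVP on geometries from B3LYP-D3(BJ)/def2-SVP in the gas phase and every barrier as measured from the complex of the two partners. The blind forecast that the barriers would rise in the order the oxazol-2-yl member, the difluoromethyl member, the 2-furyl member and the cyanomethyl member does not hold: in rising order of the barrier in electronic energy above the complex of the two partners at ωB97M-V/def2-TZVP//B3LYP-D3(BJ)/def2-SVP in the gas phase: the difluoromethyl member, 15.3 kcal/mol; the cyanomethyl member, 16.7 kcal/mol, and the oxazol-2-yl member, 17.2 kcal/mol, and the 2-furyl member, 17.4 kcal/mol, about the same. The spread across the four comes to a range of 2.1 kcal/mol between the lowest and the highest value of the barrier in electronic energy above the complex of the two partners at ωB97M-V/def2-TZVP//B3LYP-D3(BJ)/def2-SVP in the gas phase in the series.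

Which other quantity changes from member to member alongside the barrier? One at a time, beginning with the reaction energy. In rising order of the reaction energy in electronic energy between the minima at the two ends of the path at ωB97M-V/def2-TZVP//B3LYP-D3(BJ)/def2-SVP in the gas phase: the cyanomethyl member, -47.0 kcal/mol, and the difluoromethyl member, -46.6 kcal/mol, and the 2-furyl member, -46.1 kcal/mol, and the oxazol-2-yl member, -46.0 kcal/mol, about the same.

Next, the geometry of the saddle point, and for that the conventions have to be on the page. Bond orders are Wiberg bond orders in the IAO basis and charges are IAO charges, at B3LYP-D3(BJ)/def2-SVP. The transition state is early in all four members. Take the new bond at C3 to begin with: in rising order of the length of C2-C3 at the transition state: the oxazol-2-yl member, 2.11 Å; the 2-furyl member, 2.15 Å; the cyanomethyl member, 2.20 Å, and the difluoromethyl member, 2.20 Å, about the same. At the oxygen end, in rising order of the length of O5-C8 at the transition state: the difluoromethyl member, 2.14 Å, and the cyanomethyl member, 2.15 Å, about the same; the oxazol-2-yl member, 2.29 Å; the 2-furyl member, 2.33 Å. Looking at one member on its own, C2-C3 is further along than O5-C8 at the transition state of the oxazol-2-yl member.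

Then the charges, with the members as the contrast. C8 is the carbon that carries the varied group. In rising order of the charge on C8 at the transition state: the difluoromethyl member, -0.05 e, and the 2-furyl member, -0.04 e, and the oxazol-2-yl member, -0.04 e, about the same; the cyanomethyl member, -0.01 e. Its neighbour C3, the carbon that meets C2, comes out at -0.05 e on C3 at the transition state of the 2-furyl member and -0.07 e on C3 at the transition state of the cyanomethyl member. The remaining pair has -0.04 e on C3 at the transition state of the difluoromethyl member and -0.02 e on C3 at the transition state of the oxazol-2-yl member. Finally O5, the atom that meets C8, with -0.45 e on O5 at the transition state of the 2-furyl member and -0.45 e on O5 at the transition state of the cyanomethyl member. The same atom in the other pair carries -0.43 e on O5 at the transition state of the difluoromethyl member and -0.43 e on O5 at the transition state of the oxazol-2-yl member.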